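Start with what the drawings show. The diene `C[C:6]([CH:7]=[CH2:2])=[CH2:5]` carries a methyl group on C6, an inner carbon of the four-carbon chain. In `CC(C)(C)[C:6]([CH:7]=[CH2:2])=[CH2:5]` the same position carries a tert-butyl group. The partner in both cases is nitroethylene, `O=[N+]([O-])[CH:9]=[CH2:8]`, with the nitro group on C9. Two new bonds are drawn in the product: C2-C8 forms and C5-C9 forms, which gives a six-membered ring as in `C[C:6]1=[CH:7][CH2:2][CH2:8][C@@H:9]([N+](=O)[O-])[CH2:5]1`. C6 itself takes on no new bond. It is joined directly to C5, one of the two diene ends, and the nitro-bearing C9 is the atom that C5 meets.

What would one make of this swap from the structures alone? The forecaster reasoned that the two alkyl groups should push electrons into the diene about equally. The forecaster thought that the tert-butyl group would press on the hydrogens of C7 and C5, and, mistakenly, that the diene would then need extra energy to reach the compact shape required for reaction (a bulky group on an inner carbon in fact crowds the diene's extended s-trans form and makes the compact shape easier to reach). It reasoned that the nitro group would also come close to the large group in the endo approach. The forecaster therefore expected the methyl member to have the lower barrier, with a gap that should stay limited since the group is one carbon away from the forming bonds.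

For the energies, what follows is electronic energy at ωB97M-V/def2-TZVP on geometries from B3LYP-D3(BJ)/def2-SVP in the gas phase wherever nothing else is named, with each barrier counted from the separated molecules. On the order of the two members, the blind forecast that the methyl member would have the lower barrier does not hold: the barrier in electronic energy above the separated molecules at ωB97M-V/def2-TZVP//B3LYP-D3(BJ)/def2-SVP in the gas phase for the tert-butyl member, 12.4 kcal/mol, is lower than that for the methyl member, 15.1 kcal/mol. The blind forecast of 2.5 kcal/mol for the gap by which the methyl member would lie below the other, both barriers taken in electronic energy above the separated molecules at ωB97M-V/def2-TZVP//B3LYP-D3(BJ)/def2-SVP in the gas phase, came out 5.2 kcal/mol too large. Put as a difference from one member to the other, the barrier in electronic energy above the separated molecules at ωB97M-V/def2-TZVP//B3LYP-D3(BJ)/def2-SVP in the gas phase of the tert-butyl member lies 2.7 kcal/mol below that of the methyl member.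

Now the two transition states, each a ring of six reacting atoms in the endo arrangement. A word on terms: bond orders are Wiberg bond orders in the IAO basis, at B3LYP-D3(BJ)/def2-SVP. The bond next to the changed group is C5-C9, and it is the one to ask about at once. In the optimised structure, C2-C8 at the transition state of the methyl member, 2.12 Å, is shorter than C5-C9, 2.44 Å, and at the transition state of the methyl member, C5-C9 is less advanced than C2-C8. With the other group on C6, C2-C8 at the transition state of the tert-butyl member, 2.12 Å, is shorter than C5-C9, 2.46 Å, and at the transition state of the tert-butyl member, C2-C8 is further along than C5-C9. Set side by side, the two members are about the same in the C2-C8 distance, the C5-C9 distance, the share of its change in bond order that C2-C8 has made and the share of its change in bond order that C5-C9 has made, all at the transition state. As to position along the path, the transition state is early in both members.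

Where does the step end? The calculation finds that the reaction energy in electronic energy between the separate, relaxed molecules of the two sides at ωB97M-V/def2-TZVP//B3LYP-D3(BJ)/def2-SVP in the gas phase for the methyl member, -51.3 kcal/mol, is higher than that for the tert-butyl member, -54.2 kcal/mol. Finally, at the level of the geometries themselves, the barrier in electronic energy above the separated molecules at B3LYP-D3(BJ)/def2-SVP in the gas phase for the tert-butyl member, 2.7 kcal/mol, is lower than that for the methyl member, 7.2 kcal/mol.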